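Look at the two molecules as drawn before you think about any energy. The first, `C/[CH:8]=[N+:4](/C)[O-:3]`, carries a methyl group and a hydrogen on C8, a methyl group on the positively charged N4, and the negative formal charge on O3. The second, `C[C:2]#[C:6]Br`, is an alkyne with a methyl group on C2 and a bromine on C6. The product is `C[C@H:8]1[N:4](C)[O:3][C:2](C)=[C:6]1Br`, a five-membered ring. Which bonds make that ring? C8-C6 forms and O3-C2 forms, both in the same step. C8-N4 drops to a single bond, and what was the triple bond C6-C2 is left as the double bond of the ring.

Now the question for today. How high is the barrier of this step, and how many correct answers does that question have? One term is worth fixing at the outset. The free energy of activation is the free energy of the transition state minus that of the chosen starting point, and it is the quantity that enters the rate constant in transition state theory. You need a convention before you can quote anything: energies are given in electronic energy at ωB97M-V/def2-TZVP//B3LYP-D3(BJ)/def2-SVP in the gas phase, unless something else is named, and a barrier is counted from the separated molecules. In that convention the saddle point stands for a barrier of 13.1 kcal/mol in electronic energy above the separated molecules at ωB97M-V/def2-TZVP//B3LYP-D3(BJ)/def2-SVP in the gas phase.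

Walk with me through the kinds of energy. What does the zero-point energy do? With it included you get a barrier of 14.4 kcal/mol in electronic energy with zero-point energy above the separated molecules at ωB97M-V/def2-TZVP//B3LYP-D3(BJ)/def2-SVP in the gas phase. Next comes the enthalpy, where the calculation finds a barrier of 13.8 kcal/mol in enthalpy above the separated molecules at ωB97M-V/def2-TZVP//B3LYP-D3(BJ)/def2-SVP in the gas phase.

What comes next on the ladder? For our pair the computed value is a barrier of 26.3 kcal/mol in free energy (harmonic, 1 atm) above the separated molecules at ωB97M-V/def2-TZVP//B3LYP-D3(BJ)/def2-SVP in the gas phase. How are the low vibrational modes treated? Change that treatment and you read a barrier of 26.6 kcal/mol in free energy (low modes after Grimme, 1 atm) above the separated molecules at ωB97M-V/def2-TZVP//B3LYP-D3(BJ)/def2-SVP in the gas phase. Which standard state do you mean? Keep the harmonic treatment, change the standard state, and you have a barrier of 24.4 kcal/mol in free energy (harmonic, 1 M) above the separated molecules at ωB97M-V/def2-TZVP//B3LYP-D3(BJ)/def2-SVP in the gas phase. With both changes made, the same saddle point gives a barrier of 24.7 kcal/mol in free energy (low modes after Grimme, 1 M) above the separated molecules at ωB97M-V/def2-TZVP//B3LYP-D3(BJ)/def2-SVP in the gas phase.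

So much for the kind of energy. From where do you count? Two partners offer you two starting points. Return to the bare electronic energy and move the zero to the complex, and the calculation puts the saddle point at a barrier of 19.4 kcal/mol in electronic energy above the complex of the two partners at ωB97M-V/def2-TZVP//B3LYP-D3(BJ)/def2-SVP in the gas phase. You can do the same with the free energy, which yields a barrier of 23.5 kcal/mol in free energy (harmonic, 1 M) above the complex of the two partners at ωB97M-V/def2-TZVP//B3LYP-D3(BJ)/def2-SVP in the gas phase. How far apart do the two zeros lie at the level of the geometry itself? There, counted from the complex of the two partners the barrier in electronic energy at B3LYP-D3(BJ)/def2-SVP in the gas phase is 8.4 kcal/mol higher than counted from the separated molecules. One caution: in a basis of this size each partner borrows the other's basis functions once the two are close, which lowers the complex and the transition state by a few kcal/mol against the separated molecules (basis-set superposition).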